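`CC(C)CS[C:7]([O:1][CH2:6][CH:4]=[CH2:3])=[S:2]`

Start with the ring, and walk round it with me: S2, C7, O1, C6, C4, C3, and from C3 back across the gap to S2. That makes six atoms. Here is the step as drawn: `CC(C)CS[C:7]([O:1][CH2:6][CH:4]=[CH2:3])=[S:2]>>CC(C)CS[C:7](=[O:1])[S:2][CH2:3][CH:4]=[CH2:6]`

The step drawn here, read from left to right, is a concerted [3,3] rearrangement of an O-allylic thiono compound to the S-allylic thiolo compound.

What has to change? S2-C3 forms and O1-C6 breaks. C7-O1 rises to a double bond, and S2-C7 drops to a single bond. Along the allylic chain, C6-C4 rises to a double bond and C4-C3 drops to a single bond. And what sits around these atoms? C3 and C6 are both methylene ends, and C4 carries one hydrogen. C7 also holds a second sulfur, which bears the isobutyl group outside the ring.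

So you have some questions to put. How long are the two key bonds at the saddle point? Which has come further? Does O1 take up charge as it parts from C6? How high is the climb, and where does the step end?

Take the geometry. At the saddle point the six ring atoms lie in a boat, and the optimised structure has lengths of 2.58 Å for S2-C3 and 1.92 Å for O1-C6 at the transition state. For scale, the ends of the path show O1-C6 at 1.44 Å at the reactant end of the path and S2-C3 at 1.84 Å at the product end of the path.

How far has each bond come? The bond orders are of Wiberg's kind, in the IAO basis and the charges are IAO charges. The saddle point carries an S2-C3 bond order of 0.31 at the transition state and an O1-C6 bond order of 0.41. S2-C3 stands at 32% of its change in bond order, and O1-C6 stands at 54% of its change in bond order. At the transition state, O1-C6 is further along than S2-C3. And the charge on the oxygen? The calculation places a charge of -0.30 e on O1 at the reactant end of the path and a charge of -0.38 e on O1 at the transition state.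

Where does this point lie between reactant and product? This is a central transition state, with a synchronicity of 0.74 at the transition state. Is there any stop on the way? The path runs in one stage.

Now the climb. Read every energy as free energy (low modes after Grimme, 1 M) at B3LYP-D3(BJ)/def2-SVP in the gas phase unless the sentence names something else, and every barrier as measured from the minimum at the reactant end of the path. In the calculation, keeping the structures of the saddle point and of the minima on both sides as B3LYP-D3(BJ)/def2-SVP gave them, the barrier in free energy (low modes after Grimme, 1 M) above the minimum at the reactant end of the path in the gas phase is 25.1 kcal/mol at B3LYP-D3(BJ)/def2-SVP, 31.8 kcal/mol at M06-2X/6-31G(d), 28.0 kcal/mol at PBE0-D3(BJ)/def2-SVP and 31.4 kcal/mol at ωB97X-D/def2-SVP.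

And where does the step end? The calculation arrives at a reaction energy of -12.0 kcal/mol at B3LYP-D3(BJ)/def2-SVP in the gas phase, in free energy (low modes after Grimme, 1 M), between the minima at the two ends of the path.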